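What sits where, before anything moves? The step as drawn is `CC[C@H:1]1[O:3][C:6](=O)[C:5]1(C)C>>CC[CH:1]=[C:5](C)C.O=[C:6]=[O:3]`. The reactant holds a four-membered ring with a carbonyl group in it. C1 bears an ethyl group and a hydrogen, C5 bears two methyl groups, C6 bears the carbonyl oxygen, and O3 links C1 to C6. Which bonds have to change? C5-C6 breaks and C1-O3 breaks, while C5-C1 rises to a double bond and O3-C6 rises to a double bond, leaving `CCC=C(C)C` and `O=C=O`.

As drawn, from left to right, this step is a loss of carbon dioxide from a beta-lactone ([2+2] cycloreversion to an alkene).

What could be argued from the drawing alone? The forecaster reasoned that the carbon-oxygen bond would stretch well ahead of the carbon-carbon bond. It expected positive charge to gather at C1 and the ethyl group to give that charge only limited help. The forecaster judged that the two methyl groups on C5 would do less for this cleavage. For the overall balance, it reasoned that opening the four-membered ring and forming the strong double bonds of carbon dioxide should outweigh the two single bonds lost.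

Those are arguments, so what has to be fixed before any figure means something? Energies are given in electronic energy at ωB97M-V/def2-TZVP//B3LYP-D3(BJ)/def2-SVP in the gas phase, unless something else is named, and a barrier is counted from the reactant at its lowest located minimum. On that footing the saddle point carries a barrier of 40.6 kcal/mol in electronic energy above the reactant at its lowest located minimum at ωB97M-V/def2-TZVP//B3LYP-D3(BJ)/def2-SVP in the gas phase. The blind forecast of 38.0 kcal/mol for the barrier in electronic energy above the reactant at its lowest located minimum at ωB97M-V/def2-TZVP//B3LYP-D3(BJ)/def2-SVP in the gas phase lies 2.6 kcal/mol under the calculated value. And the two ends of the step? The calculation finds a -6.5 kcal/mol reaction energy in electronic energy between the separate, relaxed molecules of the two sides at ωB97M-V/def2-TZVP//B3LYP-D3(BJ)/def2-SVP in the gas phase. As to the balance between the two sides, The blind forecast of -20.0 kcal/mol for the reaction energy in electronic energy between the separate, relaxed molecules of the two sides at ωB97M-V/def2-TZVP//B3LYP-D3(BJ)/def2-SVP in the gas phase lies 13.5 kcal/mol under the calculated value.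

Is a bare electronic energy the right quantity to quote? Vibrational zero-point motion is the first thing to ask about, and it brings a barrier of 37.8 kcal/mol in electronic energy with zero-point energy above the reactant at its lowest located minimum at ωB97M-V/def2-TZVP//B3LYP-D3(BJ)/def2-SVP in the gas phase. The enthalpy of activation is the difference in heat content between the saddle point and the reactant, with the zero-point and thermal energy of each counted in. For that quantity the figure is a barrier of 38.1 kcal/mol in enthalpy above the reactant at its lowest located minimum at ωB97M-V/def2-TZVP//B3LYP-D3(BJ)/def2-SVP in the gas phase. The next kind of energy brings a barrier of 37.4 kcal/mol in free energy (harmonic, 1 atm) above the reactant at its lowest located minimum at ωB97M-V/def2-TZVP//B3LYP-D3(BJ)/def2-SVP in the gas phase. What does the handling of the low modes do? It brings a barrier of 37.6 kcal/mol in free energy (low modes after Grimme, 1 atm) above the reactant at its lowest located minimum at ωB97M-V/def2-TZVP//B3LYP-D3(BJ)/def2-SVP in the gas phase. And the standard state? Here the two treatments give a barrier of 37.4 kcal/mol in free energy (harmonic, 1 M) above the reactant at its lowest located minimum at ωB97M-V/def2-TZVP//B3LYP-D3(BJ)/def2-SVP in the gas phase and a barrier of 37.6 kcal/mol in free energy (low modes after Grimme, 1 M) above the reactant at its lowest located minimum at ωB97M-V/def2-TZVP//B3LYP-D3(BJ)/def2-SVP in the gas phase.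

One question remains: what happens when the geometries stay fixed and only the method of the energy changes? With the saddle point and the minima on both sides kept as optimised at B3LYP-D3(BJ)/def2-SVP, the barrier in electronic energy above the reactant at its lowest located minimum in the gas phase comes to 35.7 kcal/mol at B3LYP-D3(BJ)/def2-SVP, 40.9 kcal/mol at M06-2X/6-311+G(d,p), 40.2 kcal/mol at PBE0-D3(BJ)/def2-SVP, 39.7 kcal/mol at ωB97X-D/6-311+G(d,p) and 40.6 kcal/mol at ωB97M-V/def2-TZVP. Measured against the level of the geometries themselves, in electronic energy in the gas phase, the change from B3LYP-D3(BJ)/def2-SVP to M06-2X/6-311+G(d,p)//B3LYP-D3(BJ)/def2-SVP raises the barrier, counted from the reactant at its lowest located minimum, by 5.2 kcal/mol. Likewise, in electronic energy in the gas phase, the change from B3LYP-D3(BJ)/def2-SVP to PBE0-D3(BJ)/def2-SVP//B3LYP-D3(BJ)/def2-SVP raises the barrier, counted from the reactant at its lowest located minimum, by 4.5 kcal/mol. The remaining comparison is this one: in electronic energy in the gas phase, the change from B3LYP-D3(BJ)/def2-SVP to ωB97X-D/6-311+G(d,p)//B3LYP-D3(BJ)/def2-SVP raises the barrier, counted from the reactant at its lowest located minimum, by 4.0 kcal/mol.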